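`C[C:6]([CH3:10])=[C:4](C)[N-:7][N+:2]#[C:1]c1ccc(Cl)cc1`

The bond to be made is H10-C1 and the bond to be broken is H10-C10, in the reaction `C[C:6]([CH3:10])=[C:4](C)[N-:7][N+:2]#[C:1]c1ccc(Cl)cc1>>C[C:6](=[CH2:10])/[C:4](C)=[N:7]\[N:2]=[CH:1]\c1ccc(Cl)cc1`.

The step drawn here, read from left to right, is a [1,6] shift of hydrogen from a methyl group, cis to the dipole on the far carbon of the vinyl group, to the nitrile carbon of an N-vinyl nitrile imine, giving an azine.

This shift is one of two rival steps of this nitrile imine, and this calculation does not show it to beat the other, ring closure to a 4H-pyrazole.

The reactant is drawn with two formal charges: N7 carries the negative charge and N2 the positive one. N2 is joined to C1 by a triple bond, and C1 bears a para-chlorophenyl ring and no hydrogen. On its other side, N7 is bonded to C4, which carries a methyl group and stands in a double bond to C6. C6 bears two methyl groups, and one of them is C10, with H10 among its three hydrogens. The six atoms C10, C6, C4, N7, N2 and C1 form an unbranched run, with C10 and C1 at its ends, and these two ends are the atoms between which H10 passes.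

The product is an open-chain azine with no formal charges. C10 is now a methylene end with two hydrogens, and C1 is a carbon bearing the former H10, the para-chlorophenyl ring and N2. Along the run, C10-C6 rises to a double bond. C6-C4 drops to a single bond. C4-N7 rises to a double bond. N2-C1 is drawn triple in the reactant and double in the product.

Both levels are run on one set of geometries, from B3LYP-D3(BJ)/def2-SVP; a reaction energy is the difference between the reactant and the product, each at its lowest located minimum; all energies are electronic energies in the gas phase.

This step's reaction energy is -21.7 kcal/mol at B3LYP-D3(BJ)/def2-SVP and -23.5 kcal/mol at B3LYP-D3(BJ)/def2-TZVP; that is a shift of -1.8 kcal/mol.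

For this class (99 counted steps), the shift has a median of -1.4 kcal/mol, eight of ten from -1.9 kcal/mol to -0.7 kcal/mol; among those counted, this step lies inside that span.

On a further step of the class, the estimate of the reaction energy at B3LYP-D3(BJ)/def2-TZVP is the value at B3LYP-D3(BJ)/def2-SVP less 1.4 kcal/mol; 0.7 kcal/mol is the margin (how far that span reaches from its median); the margin is on the shift between the two levels alone, not on how accurate either level is.

Worked on this step, -21.7 kcal/mol less 1.4 kcal/mol makes -23.1 kcal/mol; the value computed at B3LYP-D3(BJ)/def2-TZVP is -23.5 kcal/mol; the difference, 0.4 kcal/mol, is inside the margin; if the 1.4 kcal/mol is left out, the gap comes to 1.8 kcal/mol.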